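The bonds to be made and broken can be read from the step as drawn: `C[C:8](=[O:5])/[CH:4]=[CH:7]/C(F)(F)F.C1C[CH:1]=[CH:6]C1>>C[C:8]1=[CH:4][C@H:7](C(F)(F)F)[C@@H:1]2CCC[C@@H:6]2[O:5]1`. Two bonds form, C7-C1 and O5-C6, and both of them run between the two molecules. On the left, C8-O5 and C7-C4 are drawn double, and in the product each of them drops to a single bond. C1-C6 also drops to a single bond, and C4-C8 rises to a double bond.

The step drawn here, read from left to right, is a hetero-Diels-Alder reaction of a heterodiene with an alkene.

Where was the geometry found? The saddle point and the minima on both sides were optimised at B3LYP-D3(BJ)/def2-SVP. At that saddle point the reacting atoms form a ring of six atoms, and its shape is endo. Every other level here is a single point on those geometries.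

Two questions now stand open. How high is the barrier at each level? And how far does each of those numbers stand from the one at the geometry's own level?

What follows is electronic energy at B3LYP-D3(BJ)/def2-SVP in the gas phase, with each barrier counted from the separated molecules, wherever nothing else is named. The optimised structures themselves give a barrier of 13.8 kcal/mol above the separated molecules, in electronic energy at B3LYP-D3(BJ)/def2-SVP in the gas phase.

What do the single points give for this saddle point? Another functional on the same basis set comes first, and it brings a barrier of 12.5 kcal/mol above the separated molecules, in electronic energy at PBE0-D3(BJ)/def2-SVP//B3LYP-D3(BJ)/def2-SVP in the gas phase. A third functional on that basis set yields a barrier of 18.1 kcal/mol above the separated molecules, in electronic energy at ωB97X-D/def2-SVP//B3LYP-D3(BJ)/def2-SVP in the gas phase. Keeping that functional and changing the basis set, the calculation reaches a barrier of 23.1 kcal/mol above the separated molecules, in electronic energy at ωB97X-D/def2-TZVP//B3LYP-D3(BJ)/def2-SVP in the gas phase. The remaining single point changes both functional and basis set, and it arrives at a barrier of 19.7 kcal/mol above the separated molecules, in electronic energy at M06-2X/6-311+G(d,p)//B3LYP-D3(BJ)/def2-SVP in the gas phase.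

Now the two sides of the step, the separate reactants and the product. The optimised structures give a reaction energy of -36.0 kcal/mol between the separate, relaxed molecules of the two sides, in electronic energy at B3LYP-D3(BJ)/def2-SVP in the gas phase. The single points then follow in the same order, beginning with a reaction energy of -44.4 kcal/mol between the separate, relaxed molecules of the two sides, in electronic energy at PBE0-D3(BJ)/def2-SVP//B3LYP-D3(BJ)/def2-SVP in the gas phase. The third functional brings a reaction energy of -41.5 kcal/mol between the separate, relaxed molecules of the two sides, in electronic energy at ωB97X-D/def2-SVP//B3LYP-D3(BJ)/def2-SVP in the gas phase. Its partner on the other basis set yields a reaction energy of -33.5 kcal/mol between the separate, relaxed molecules of the two sides, in electronic energy at ωB97X-D/def2-TZVP//B3LYP-D3(BJ)/def2-SVP in the gas phase. The remaining single point comes to a reaction energy of -37.2 kcal/mol between the separate, relaxed molecules of the two sides, in electronic energy at M06-2X/6-311+G(d,p)//B3LYP-D3(BJ)/def2-SVP in the gas phase.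

That leaves the second question, which concerns the barriers alone and takes the levels in the same order once more. Each single point is now set against the geometry's own level.

From B3LYP-D3(BJ)/def2-SVP to PBE0-D3(BJ)/def2-SVP//B3LYP-D3(BJ)/def2-SVP the barrier, counted from the separated molecules, falls by 1.3 kcal/mol; both barriers are in electronic energy in the gas phase. For the third functional, from B3LYP-D3(BJ)/def2-SVP to ωB97X-D/def2-SVP//B3LYP-D3(BJ)/def2-SVP the barrier, counted from the separated molecules, rises by 4.3 kcal/mol; both barriers are in electronic energy in the gas phase. With the basis set changed as well, from B3LYP-D3(BJ)/def2-SVP to ωB97X-D/def2-TZVP//B3LYP-D3(BJ)/def2-SVP the barrier, counted from the separated molecules, rises by 9.3 kcal/mol; both barriers are in electronic energy in the gas phase. For the remaining single point, from B3LYP-D3(BJ)/def2-SVP to M06-2X/6-311+G(d,p)//B3LYP-D3(BJ)/def2-SVP the barrier, counted from the separated molecules, rises by 5.9 kcal/mol; both barriers are in electronic energy in the gas phase.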